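Start with the groups on the reacting atoms, in the reaction as drawn: `C[C:5](C)=[C:9]=O.CC(=O)N(C)[C:4]#[C:8]C(F)(F)F>>CC(=O)N(C)[C:4]1=[C:8](C(F)(F)F)[C:9](=O)[C:5]1(C)C`. The step drawn here, read from left to right, is a [2+2] cycloaddition of a ketene with an alkyne to a cyclobutenone.

Take the ketene, `C[C:5](C)=[C:9]=O`. What sits at its reacting atoms? C5 carries two methyl groups and is double-bonded to C9. C9 has one further partner, the oxygen, and that is a double bond too, which means two double bonds meet at C9.

Now the alkyne, `CC(=O)N(C)[C:4]#[C:8]C(F)(F)F`. Its reacting atoms are C4 and C8, joined by a triple bond, and you can see at once that the two ends carry different groups. C4 is bonded to a nitrogen, and that nitrogen has a methyl group and an acetyl group on it, which makes it an amide nitrogen. C8 is bonded to a trifluoromethyl group. Notice that none of the four reacting atoms carries a hydrogen.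

Which end of the alkyne meets which end of the ketene? The labels tell you. Two bonds form: C5-C4, joining the carbon with the two methyl groups to the carbon with the nitrogen, and C9-C8, joining the carbonyl carbon to the carbon with the trifluoromethyl group. What becomes of the bonds already there? C5-C9 drops to a single bond, and C8-C4 drops from a triple bond to a double bond.

What is new in the product, `CC(=O)N(C)[C:4]1=[C:8](C(F)(F)F)[C:9](=O)[C:5]1(C)C`? You now have a ring of four carbons, with a ketone inside the ring at C9. C5 has four carbon neighbours, and the ring double bond bears the amide nitrogen at C4 and the trifluoromethyl group at C8.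

Gas phase, electronic energies, barriers from the separated molecules; the geometries come from B3LYP-D3(BJ)/def2-SVP. From M06-2X/def2-TZVP to ωB97M-V/def2-TZVP this step's barrier goes from 19.4 kcal/mol to 18.5 kcal/mol: by -0.9 kcal/mol. Over 51 steps of the class, computed alike, that change has a median of -0.8 kcal/mol; its middle eight tenths run from -1.4 kcal/mol to +0.3 kcal/mol: this step lies inside that span. What to allow for on a next step of this class computed alike: 1.1 kcal/mol around the barrier at M06-2X/def2-TZVP with the class's median added, as in eight of ten or more of these steps. This step's own sum, 18.6 kcal/mol, misses its barrier at ωB97M-V/def2-TZVP by 0.1 kcal/mol: within the allowance; with nothing added the two barriers lie 0.9 kcal/mol apart; this step is one of the 51 steps counted.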